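In `COC(=O)[C:3]1=[CH:7][C@H:6]2[C@@H]([N+](=O)[O-])C[C@@H:5]1[O:4][C:8]2=O>>COC(=O)[C:3]1=[CH:5]C[C@H]([N+](=O)[O-])[CH:6]=[CH:7]1.O=[C:8]=[O:4]`, which bonds are made and broken, and how high is the barrier of that step?

C6-C8 and C5-O4 are the two bonds that have to break; the bonds to be made are double bonds between atoms already joined. The step drawn here, read from left to right, is a retro-Diels-Alder loss of carbon dioxide from the bicyclic adduct of a 2-pyrone and an alkene.

Read the reactant from its two bridgehead carbons, C5 and C6, each of which carries one hydrogen. Three bridges of two atoms each link them. One bridge is the alkene pair C3 and C7, double-bonded to each other, with C3 attached to C5 and C7 attached to C6. C3 carries the methyl ester group and C7 carries a hydrogen. The second bridge is the lactone: O4 sits on C5, C8 sits on C6, and C8 also bears a carbonyl oxygen. The third bridge is a saturated pair, a methylene carbon on C5 and, on C6, a carbon bearing the nitro group and one hydrogen. The first and third bridges, with C5 and C6, make up a six-membered carbocycle.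

The lactone bridge departs as carbon dioxide: O4-C8 rises to a double bond, next to the carbonyl already on C8. In the carbocycle, C3-C5 rises to a double bond, C6-C7 rises to a double bond, and C7-C3 drops to a single bond. The ring now holds a conjugated diene whose ends are C5 and C6, each bearing one hydrogen.

Both barriers count from the reactant at its lowest located minimum, at B3LYP-D3(BJ)/def2-SVP, with geometries and harmonic frequencies of that level, as an ideal gas at 298.15 K and 1 atm; in this class one molecule passes through the saddle point. To reach a free energy of activation the electronic barrier is corrected for zero-point energy, for thermal enthalpy and, through minus the temperature times its change, for entropy. -3.1 kcal/mol: that is the correction of this step, whose barrier is 30.9 kcal/mol in electronic energy and 27.8 kcal/mol in free energy. By itself the entropy term is -0.7 kcal/mol: on one molecule's way to the saddle point, translation and nearly all rotation stay as they were. Four in five of 244 counted steps of the class show a correction from -3.5 kcal/mol to -2.6 kcal/mol, median -3.0 kcal/mol; this step's correction lies inside that range. An estimate for a further step of the class: its electronic barrier with 3.0 kcal/mol taken off, give or take 0.5 kcal/mol; at least four counted steps in five bear that out. Here: 30.9 kcal/mol less 3.0 kcal/mol leaves 27.9 kcal/mol, against 27.8 kcal/mol computed: 0.1 kcal/mol apart, inside the margin.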